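Let me take this one slowly. What could the forecaster see? The drawn structures, the list of bonds that change, the method, the medium. What could it not see? Any number of the calculation. I start from the same place.

The reactant is `C[CH:5](/[N:6]=[CH:9]\N)[CH:1](N)[NH2:8]`. It falls into two fragments, `[H]/[N:8]=[CH:1]\N` and `C/[CH:5]=[N:6]/[CH2:9]N`. I trace the atoms. H8 sits on N8. N8 is bonded to C1. C1 is bonded to C5. C5 is bonded to N6. N6 is doubly bonded to C9. That makes a chain of six atoms, and H8 at one end can reach C9 at the other. So a ring of six reacting atoms closes at the saddle point.

Now the bookkeeping. C9-H8 forms. N8-H8 breaks. C1-C5 breaks. C1-N8 rises to a double bond. C5-N6 rises to a double bond. C9-N6 drops to a single bond. One hydrogen moves, one carbon-carbon bond goes, three bonds between carbon and nitrogen shift. I commit to that and move on.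

What did the forecaster make of it? The forecaster pictured a hydrogen shift coupled to the cleavage of the carbon-carbon bond, all in one cyclic array. The forecaster reasoned that the substituents should help. It thought that a hydrogen on nitrogen would be handed over more easily than a hydrogen on carbon. It reasoned that the lone pair of the second amino group on C1 would support the fragment that leaves. It thought that C9 would take up the hydrogen readily. The forecaster judged both fragments to be stabilised species, and it therefore expected a barrier below that of the plain hydrocarbon analogue. For the geometry, the forecaster assumed a fairly synchronous saddle point. The carbon-carbon bond should be stretched beyond its usual length, and the hydrogen was expected roughly midway between its two partners. The forming bond to C9 should then be somewhat longer than a finished bond. The forecaster assumed a reaction energy close to zero, so it expected the transition state near the middle of the path.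

Now I go through the computed structure bond by bond. I begin with the hydrogen. The bond it ends up in is C9-H8 measuring 1.11 Å at the product end of the path. At the saddle point the optimised structure has C9-H8 measuring 1.50 Å at the transition state. On this distance, the forecast of 1.45 Å for C9-H8 is 0.05 Å shorter than the calculated value and counts as a hit.

Next the bond the hydrogen leaves. It starts as N8-H8 measuring 1.02 Å at the reactant end of the path, and the saddle point shows N8-H8 measuring 1.22 Å at the transition state.

Then the carbon-carbon bond. In the reactant I find C1-C5 measuring 1.56 Å at the reactant end of the path. The calculation places C1-C5 measuring 2.47 Å at the transition state. The forecast of 2.10 Å for C1-C5 is 0.37 Å shorter than the calculated value.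

How far has each bond come? I need a measure for that: the bond orders are of Wiberg's kind, in the IAO basis and the charges are IAO charges, at B3LYP-D3(BJ)/def2-SVP. With it, C1-C5 stands at 76% of its change in bond order at the transition state. For the hydrogen, C9-H8 stands at 36% of its change in bond order, and N8-H8 stands at 41% of its change in bond order. So the saddle point is less synchronous than the forecaster assumed. Between the two breaking bonds, the bond order of C1-C5 at the transition state, 0.23, is smaller than that of N8-H8, 0.54. As for the sequence, along the path C1-C5 changes before C9-H8, and along the path N8-H8 lags behind C1-C5. The three bonds between carbon and nitrogen are on the move too: I read C1-N8 with a bond order of 1.44 at the transition state, C5-N6 with a bond order of 1.58 and C9-N6 with a bond order of 1.29.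

Where does that leave the saddle point on the path? On average the three forming and breaking bonds stand at 51% of their change in bond order. Regarding its position, the blind forecast that the transition state would be central holds: this is a central transition state.

The energy is what remains. A word on the convention: energies are given in electronic energy at ωB97M-V/def2-TZVP//B3LYP-D3(BJ)/def2-SVP in the gas phase, unless something else is named, and a barrier is counted from the minimum at the reactant end of the path. The two ends of the path are separated by a 10.8 kcal/mol reaction energy in electronic energy between the minima at the two ends of the path at ωB97M-V/def2-TZVP//B3LYP-D3(BJ)/def2-SVP in the gas phase. At this level, the reaction is more uphill than the forecaster assumed. How high is the climb? The computed profile has a barrier in electronic energy above the minimum at the reactant end of the path at ωB97M-V/def2-TZVP//B3LYP-D3(BJ)/def2-SVP in the gas phase that comes to 56.7 kcal/mol. For this height, the blind forecast of 33.0 kcal/mol for the barrier in electronic energy above the minimum at the reactant end of the path at ωB97M-V/def2-TZVP//B3LYP-D3(BJ)/def2-SVP in the gas phase lies 23.7 kcal/mol under the calculated value.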